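The 3-pyridyl member is drawn as `[CH:7]#[CH:4].c1cncc([S:8][OH:1])c1>>c1cncc([S@:8]([CH:4]=[CH2:7])=[O:1])c1`, and the cyanomethyl member as `[CH:7]#[CH:4].N#CC[S:8][OH:1]>>N#CC[S@@:8]([CH:4]=[CH2:7])=[O:1]`. The pair shown is made of two reactions of a single class: each time, from left to right as drawn, a syn addition of a sulfenic acid to an alkyne over five centres, giving the vinyl sulfoxide.

What stays the same in both reactions is the alkyne on the left-hand side, whose two carbons, C4 and C7, are joined by a triple bond. Beside it stands a sulfenic acid, in which S8 carries O1 and O1 carries H1. The right-hand side of each reaction holds a single molecule, a vinyl sulfoxide. That molecule has two bonds absent from the left-hand side: C7-H1 and C4-S8. The O1-H1 bond is gone. The link between C4 and C7 is drawn as a double bond on the right-hand side, and the link between S8 and O1, drawn single on the left-hand side, is drawn double. The one group that is changed is the group on S8. In the 3-pyridyl member, S8 is attached to a carbon of the pyridine ring, and one ring carbon separates that carbon from the ring nitrogen. In the cyanomethyl member, a methylene carbon links S8 to the cyano group. On both sides of each reaction, this group therefore sits directly on S8, one of the atoms whose bonds change.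

Structures are not part of the comparison: reactants and products are those optimised at B3LYP-D3(BJ)/def2-SVP for both levels; two reaction energies within 1.0 kcal/mol of each other are too close to call; otherwise the more negative one is named as the lower; only the level changes; the reaction energies stay electronic and in the gas phase; for both members the reaction energy is taken between the separate, relaxed molecules of the two sides, right-hand side less left-hand side. At B3LYP-D3(BJ)/def2-SVP, -25.9 kcal/mol is computed as the reaction energy of the 3-pyridyl member, -27.3 kcal/mol as that of the cyanomethyl member: the cyanomethyl member is lower in reaction energy by 1.4 kcal/mol. The 3-pyridyl member has a reaction energy of -30.6 kcal/mol at ωB97M-V/def2-TZVP, the cyanomethyl member one of -30.6 kcal/mol, one and the same value to the tenth: no lower member is named. Subtracting the 3-pyridyl member's reaction energy from the cyanomethyl member's gives the energy of a formal exchange: the cyanomethyl member's reaction forwards, the 3-pyridyl member's backwards. The step from B3LYP-D3(BJ)/def2-SVP to ωB97M-V/def2-TZVP changes the reaction energy of the 3-pyridyl member by -4.7 kcal/mol and that of the cyanomethyl member by -3.3 kcal/mol: the difference goes from -1.4 kcal/mol to 0.0 kcal/mol, a change of 1.4 kcal/mol. Within the class (279 counted pairs from 200 reactions), the median shift of a reaction energy is 4.4 kcal/mol in size, the median change of a difference 0.6 kcal/mol; eight in ten differences change by 1.4 kcal/mol or less; a lower member is named at B3LYP-D3(BJ)/def2-SVP in 191 pairs; at ωB97M-V/def2-TZVP that member stays lower in 159, gives way in none, and the call is too close in 32; this pair is one of the pairs counted for the class. On a further pair from this class, no correction is applied: the difference at B3LYP-D3(BJ)/def2-SVP is taken over at ωB97M-V/def2-TZVP, and eight times out of ten that misses by 1.4 kcal/mol or less; the ranking is kept in 159 of 191 ranked pairs; for a single reaction energy the median shift is 4.4 kcal/mol: at least twice a difference's 0.6 kcal/mol; whether either level is right in itself, these counts do not say. Held against that rule, this pair's difference changes by 1.4 kcal/mol, within the rule's 1.4 kcal/mol; and a ranking is possible at B3LYP-D3(BJ)/def2-SVP (the cyanomethyl member lower) but not at ωB97M-V/def2-TZVP.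

How often such an estimate holds was counted on some computed cases of the class; for further cases it may hold less often.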